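Bonds to make in `CC/[N:2]=[N+:8](\C)[N-:4]C(C)=O.C[CH:9]=[CH2:3]>>CC[N:2]1[N:8](C)[N:4](C(C)=O)[C@@H:9](C)[CH2:3]1`: N2-C3 and N4-C9, with no bond lost outright.

As drawn, from left to right, this step is a 1,3-dipolar cycloaddition of an azimine to an alkene.

The azimine is a chain of three nitrogens, N2, N8 and N4. N2 carries an ethyl group and is double-bonded to N8. N8, the middle atom, carries a methyl group and the formal positive charge. N4 is singly bonded to N8, carries an acetyl group through its carbonyl carbon, and has the formal negative charge. The alkene is propene: C3 is its methylene end, and C9 is the inner carbon, with a methyl group and one hydrogen. That pairing puts the methyl-bearing C9 next to the acetyl-bearing N4 in the product, and the methylene C3 next to the ethyl-bearing N2. C3-C9 drops to a single bond, and N2-N8 drops to a single bond as well. The product is a neutral five-membered ring of N2, N8, N4, C9 and C3, with both formal charges gone. C9 is now a stereocentre, drawn with one defined configuration.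

A solvent model enters by single points alone, on the geometries optimised in the gas phase; one level serves throughout, B3LYP-D3(BJ)/def2-SVP, and the energies are electronic; the zero of every barrier is the separated molecules. This step has a barrier of 6.8 kcal/mol in the gas phase and one of 8.1 kcal/mol in a conductor-like polarizable continuum model of toluene: a change of +1.3 kcal/mol. In the class as counted, 203 steps, the shifts centre on a median of +2.3 kcal/mol, with eight of ten inside +1.0 kcal/mol to +3.5 kcal/mol; this step belongs to those counted and lies within that span. Where a further step of this class comes in, the class's rule gives that step's barrier in the conductor-like model of toluene as the one in the gas phase plus 2.3 kcal/mol, in most cases within 1.3 kcal/mol (so far does the span reach from its median); such a margin leaves the continuum model's own error aside; the margin of this class is larger than half of its median shift (1.3 kcal/mol against 2.3 kcal/mol): in eight of ten counted steps the barrier shifts the same way, by +1.0 kcal/mol at one end and +3.5 kcal/mol at the other. For the step at hand, 6.8 kcal/mol plus 2.3 kcal/mol gives 9.1 kcal/mol, and the calculation in the conductor-like model of toluene has 8.1 kcal/mol, so that 1.0 kcal/mol lies between the two, inside the margin; without the 2.3 kcal/mol of the rule the gap is 1.3 kcal/mol.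

How often such an estimate holds was counted on some computed cases of the class; for further cases it may hold less often.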